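From `n1(cc(-c2ccccc2)n[c:5]1[O-:1])Cc1ccccc1.[CH3:6][Br:9]>>c1cc(ccc1)-c1n[c:5]([O:1][CH3:6])n(Cc2ccccc2)c1.[Br-:9]` the forecaster reasoned that the anionic oxygen O1 should attack C6 from the back side and that Br9 should leave. The change drawn is a halide displacement at carbon by an aryloxide. The substrate is a five-membered ring with two nitrogens, with O1 bonded to C5, a benzyl group on one ring nitrogen and a phenyl group on a ring carbon. As drawn, O1-C6 forms and C6-Br9 breaks.

The forecaster judged that the methyl carbon would be open to attack. The benzyl group should swing away from C6. The forecaster reasoned that the charge on O1 would spread through C5 to the unsubstituted ring nitrogen. It concluded that this oxygen would be a softer and less basic nucleophile than an alkoxide. It argued that such a delocalized oxygen anion should meet a taller barrier than a hard, localized anion. The forecaster assumed that the free energy barrier would stay close to the electronic one. It reasoned that the step should release energy because a carbon-oxygen bond would form and bromide would be a good leaving group. The transition state was thought to be somewhat early to central. The forecaster pictured a stretched C6-Br9 bond at that point, and it expected the forming O1-C6 bond to be long.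

The measure is gas-phase free energy (Grimme's treatment of low modes, 1 atm and 298 K), from the complex of both partners, unless noted. OrbMol v2 (a neural network potential) gave energies and coordinates. The calculation gives this step a barrier that comes to 14.1 kcal/mol. The blind forecast of 10.0 kcal/mol for the barrier came out 4.1 kcal/mol too low. The path began from one starting conformer.

The charges and the Wiberg bond orders were computed with GFN2-xTB. The bonds drawn as changing show a bond order of 0.35 for O1-C6 in the transition state and a bond order of 0.56 for C6-Br9. Beside them stands a bond order of 1.31 for O1-C5. As to the two partners, the substrate has given up charge at the saddle point, and the bromomethane has taken up charge at the saddle point.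

On the side of the incoming oxygen, the optimised geometries give O1-C6 at 1.43 Å at the path's end and an O1-C6 distance of 2.00 Å at the transition state. The forecast of 2.03 Å for O1-C6 came out 0.03 Å too long. On the side of the outgoing bromide, the calculation places a C6-Br9 distance of 1.97 Å at the reactant end of the path and a C6-Br9 distance of 2.40 Å in the transition state. The forecast of 2.30 Å for C6-Br9 turned out 0.10 Å too short. The potential was fitted to ωB97M-V/def2-TZVPD.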